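On seeing `CC[N-:3]/[N+:4](C)=[N:6]/C.C1C[CH:5]=[CH:8]O1>>CC[N:3]1[N:4](C)[N:6](C)[C@@H:5]2CCO[C@H:8]12`, the forecaster thought first of the polarity of the two molecules. As drawn, from left to right, this step is a 1,3-dipolar cycloaddition of an azimine to an alkene. Partner A is `CC[N-:3]/[N+:4](C)=[N:6]/C`, which bears N3, N4 and N6, and partner B is `[CH:5]1=[CH:8]OCC1`, which bears C5 and C8. In partner A, N3 bears the ethyl group and the formal negative charge. N4 bears a methyl group and the formal positive charge, and it is double-bonded to N6, which bears the second methyl group. In partner B, a five-membered ring holds the double bond C5-C8, with the ring oxygen bonded to C8 and a methylene carbon bonded to C5. Two bonds form as drawn, N6-C5 and N3-C8. They close a new five-membered ring of N3, N4, N6, C5 and C8, fused to the oxygen ring along C5-C8, which drops to a single bond. N6-N4 drops to a single bond as well.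

The forecaster reasoned that the ring oxygen would push electron density onto C5 and leave C8 able to carry positive charge. It reasoned that N3 would be the nucleophilic end of the dipole and N6 the electrophilic end. The forecaster expected N6-C5 to be the shorter forming bond at the transition state, and N3-C8 should stay the longer one. For the barrier, the forecaster thought both partners electron-rich and expected a frontier-orbital overlap that would not be ideal. It argued that the dipole would be a reactive species with a charge-separated structure. It reasoned that turning a nitrogen-nitrogen pi bond into two nitrogen-carbon sigma bonds would be strongly downhill. The forecaster inferred a value for the barrier from these points. On the look of the saddle point, it reasoned that one forming bond would have come a good way while the other would have barely begun. It pictured the carbons as partly pyramidalised. The forecaster concluded that the transition state would be central.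

Now the calculation. The path has a single stage. The energetics of that stage are the next question. Unless something else is named, an energy here is an electronic energy at ωB97M-V/def2-TZVP on geometries from B3LYP-D3(BJ)/def2-SVP in the gas phase and a barrier is counted from the separated molecules. Across the whole step the calculation has a -38.8 kcal/mol reaction energy at ωB97M-V/def2-TZVP//B3LYP-D3(BJ)/def2-SVP in the gas phase, in electronic energy, between the separate, relaxed molecules of the two sides. Continuum media come next. At B3LYP-D3(BJ)/def2-SVP, in electronic energy, the SMD (solvation model based on density) continuum model of toluene in place of the gas phase raises the barrier, counted from the separated molecules, by 1.2 kcal/mol. At B3LYP-D3(BJ)/def2-SVP, in electronic energy, the SMD (solvation model based on density) continuum model of acetonitrile in place of the gas phase raises the barrier, counted from the separated molecules, by 2.5 kcal/mol. The climb itself comes from several functionals on one set of structures. With the saddle point and the minima on both sides kept as optimised at B3LYP-D3(BJ)/def2-SVP, the barrier in electronic energy above the separated molecules in the gas phase comes to 13.7 kcal/mol at B3LYP-D3(BJ)/def2-SVP, 23.7 kcal/mol at B3LYP/6-31G(d), 18.1 kcal/mol at M06-2X/6-311+G(d,p), 19.7 kcal/mol at ωB97X-D/6-311+G(d,p) and 20.4 kcal/mol at ωB97M-V/def2-TZVP. The blind forecast of 14.0 kcal/mol for the barrier in electronic energy above the separated molecules at ωB97M-V/def2-TZVP//B3LYP-D3(BJ)/def2-SVP in the gas phase turned out 6.4 kcal/mol too low.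

The geometry of the saddle point comes next. The optimised structure has N6-C5 measuring 2.09 Å at the transition state. The forecast of 2.05 Å for N6-C5 turned out 0.04 Å too short, which counts as a hit. The second forming bond appears as N3-C8 measuring 2.26 Å. The forecast of 2.45 Å for N3-C8 turned out 0.19 Å too long. For scale, the product end of the path holds N6-C5 measuring 1.46 Å at the product end of the path and N3-C8 measuring 1.49 Å.

The frontier orbitals of the separated molecules start with the HOMO of partner A at -5.6 eV at B3LYP-D3(BJ)/def2-SVP and the LUMO of partner A at -0.5 eV at B3LYP-D3(BJ)/def2-SVP. Next come the HOMO of partner B at -5.8 eV at B3LYP-D3(BJ)/def2-SVP and the LUMO of partner B at 0.8 eV at B3LYP-D3(BJ)/def2-SVP. The gap from the HOMO of partner B to the LUMO of partner A at B3LYP-D3(BJ)/def2-SVP, 5.2 eV, is smaller than the gap from the HOMO of partner A to the LUMO of partner B at B3LYP-D3(BJ)/def2-SVP, 6.4 eV.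

Electronic structure at the saddle point needs a convention. Bond orders are Wiberg bond orders in the IAO basis and charges are IAO charges, at B3LYP-D3(BJ)/def2-SVP. The forming bonds appear as N6-C5 with a bond order of 0.39 at the transition state and N3-C8 with a bond order of 0.33. The three bonds already present among the reacting atoms come as N6-N4 with a bond order of 1.26, N3-N4 with a bond order of 1.26 and C5-C8 with a bond order of 1.43. Between the molecules, partner A has taken up 0.04 e of charge at the transition state, and partner B has given up 0.04 e of charge at the transition state. Measured against the whole path, N6-C5 has made 40% of its change in bond order at the transition state, and N3-C8 has made 35% of its change in bond order. The two forming bonds have made 37% of their change in bond order on average, and the calculation has a synchronicity of 0.93 at the transition state. The two bonds are more evenly advanced than the forecaster expected when it guessed that one would have barely begun. As for the character of the saddle point, the blind forecast that the transition state would be central does not hold: the saddle point is early.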